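`C1COC([CH2:6][OH:3])O1.CC/[CH:2]=[N:7]/C>>C1COC([CH:6]=[O:3])O1.CC[CH2:2][NH:7]C`

`FC(F)[CH2:6][OH:3].CC/[CH:2]=[N:7]/C>>FC(F)[CH:6]=[O:3].CC[CH2:2][NH:7]C`

Taken from left to right as drawn, the one reaction is an uncatalysed transfer of two hydrogens from an alcohol to an imine and so is the other.

The 1,3-dioxolan-2-yl member and the difluoromethyl member have the same imine on the left-hand side, `CC/[CH:2]=[N:7]/C`, and the same secondary amine on the right-hand side, `CC[CH2:2][NH:7]C`. In that imine, C2 carries an ethyl group and N7 a methyl group. Beside the imine stands a primary alcohol, and beside the amine an aldehyde. In the 1,3-dioxolan-2-yl member these are `[OH:3][CH2:6]C1OCCO1` on the left and `[O:3]=[CH:6]C1OCCO1` on the right; in the difluoromethyl member they are `[OH:3][CH2:6]C(F)F` and `[O:3]=[CH:6]C(F)F`. In both members the right-hand side has two new bonds, H6-C2 and H3-N7, both in the amine. H6-C6 and O3-H3 are lost from the alcohol. C6-O3 rises to a double bond, and C2-N7 drops to a single bond. The one group that is changed stands on C6. In the 1,3-dioxolan-2-yl member it is a five-membered ring with two oxygens, joined to C6 through the ring carbon between them. In the difluoromethyl member it is a carbon bearing two fluorines and one hydrogen. On both sides this group sits directly on C6, an atom whose bonds change, while C2 and N7 belong to the other molecule.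

Reaction energies are ranked with their signs, the more negative being the lower, and not ranked at 1.0 kcal/mol or less apart; the four numbers rest on the structures optimised at B3LYP-D3(BJ)/def2-SVP; one definition serves both members: right-hand side less left-hand side, taken between the separate, relaxed molecules of the two sides; what is compared throughout is the electronic reaction energy in the gas phase.

The 1,3-dioxolan-2-yl member's reaction energy at M06-2X/def2-TZVP amounts to 5.0 kcal/mol, the difluoromethyl member's to 7.0 kcal/mol; the difference comes to 2.0 kcal/mol, and the lower value belongs to the 1,3-dioxolan-2-yl member.

Taken at ωB97M-V/def2-TZVP, the reaction energy is 3.6 kcal/mol in the 1,3-dioxolan-2-yl member's case and 5.3 kcal/mol in the difluoromethyl member's: the 1,3-dioxolan-2-yl member is lower in reaction energy by 1.7 kcal/mol.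

The difluoromethyl member's reaction energy less the 1,3-dioxolan-2-yl member's equals the energy of an exchange on paper, in which the difluoromethyl member's reaction runs forwards and the 1,3-dioxolan-2-yl member's backwards.

Putting ωB97M-V/def2-TZVP in place of M06-2X/def2-TZVP shifts the 1,3-dioxolan-2-yl member's reaction energy by -1.4 kcal/mol and the difluoromethyl member's by -1.7 kcal/mol; with its sign, the difference is +2.0 kcal/mol before and +1.7 kcal/mol after the change, 0.3 kcal/mol apart.

The count for this class covers 166 pairs built from 154 reactions: a reaction energy shifts by 1.2 kcal/mol in the median, a difference by 0.2 kcal/mol (sizes only); eight in ten differences change by 0.3 kcal/mol at most; a lower member is named at M06-2X/def2-TZVP in 117 pairs; at ωB97M-V/def2-TZVP that member stays lower in 114, gives way in none, and the call is too close in 3; this pair was itself counted.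

For a pair of the class that was not counted, the difference at ωB97M-V/def2-TZVP can be put equal to the one at M06-2X/def2-TZVP, a rule that is off by 0.3 kcal/mol or less eight times out of ten; the lower member stays the lower in 114 of 117 pairs that can be ranked; for a single reaction energy the median shift is 1.2 kcal/mol, two times the difference's 0.2 kcal/mol or more; whether either level is right in itself, these counts do not say.

Carried over unchanged, this pair's difference would be off by 0.3 kcal/mol, within the 0.3 kcal/mol allowed; and the 1,3-dioxolan-2-yl member keeps the lower reaction energy from M06-2X/def2-TZVP to ωB97M-V/def2-TZVP.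

How often such an estimate holds was counted on some computed cases of the class; for further cases it may hold less often.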